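Start at the reactant end of the path, before any bond has started to change. The molecule there is `[C-]#[N+]c1ccc(F)cc1`, which with its reacting atoms labelled is `Fc1cc[c:6]([N+:9]#[C-:5])cc1`. The step as drawn runs `Fc1cc[c:6]([N+:9]#[C-:5])cc1>>Fc1cc[c:6]([C:5]#[N:9])cc1`. As drawn, from left to right, this step is a rearrangement of an isocyanide to a nitrile.

The discussion here stays with the drawn connections, and these can be stated precisely. The reactant has a six-membered carbon ring with two substituents, a fluorine atom and an isocyanide group, standing para to each other. The other four ring carbons carry one hydrogen each. Three atoms are labelled as reacting atoms. C6 is the ring carbon that bears the isocyanide group. N9 is the atom bonded to C6, and C5 is the terminal carbon, bonded to N9 alone. The drawn structure places a formal positive charge on N9 and a formal negative charge on C5.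

The product is `N#Cc1ccc(F)cc1`, labelled `Fc1cc[c:6]([C:5]#[N:9])cc1`, and it is a nitrile. Here C6 is bonded to C5, C5 is bonded to N9, and N9 is the terminal atom. The drawing of the product carries no formal charges. Both molecules contain the same atoms: seven carbons, four hydrogens, one nitrogen and one fluorine. The two are isomers.

Two bonds change in this step. C6-C5 forms. C6-N9 breaks. Read from C6, the step exchanges one neighbour for another: the functional group is attached through N9 in the reactant and through C5 in the product. The triple bond of that group is drawn on both sides of the arrow.

As for what sits at the reacting atoms, both ring neighbours of C6 carry one hydrogen, and neither bears a substituent. The fluorine stands on the ring carbon para to C6, on both sides of the arrow, and its bond to that carbon is drawn unchanged. C5 and N9 bear no group of their own: each is bonded to the other, and the one attached to the ring is bonded to C6.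

Counted from the minimum at the reactant end of the path, the energies are electronic, at B3LYP-D3(BJ)/def2-SVP in the gas phase; how far a bond has come is measured by the share made of its change in Wiberg bond order from end to end of the path. The step has a barrier of 41.9 kcal/mol and a reaction energy of -19.7 kcal/mol. The saddle point in numbers: C6-C5 1.63 Å (bond order 0.70) and C6-N9 1.79 Å (bond order 0.44). On the mean the two forming and breaking bonds have come 62% of their way at the saddle point; the 195 steps of its class computed alike show a median of 61%, eight of ten between 53% and 62%: this step lies at the upper edge of that span, within a point of its end. Its class beside two others computed alike, in the order of their median reaction energies; each gives that median and the median of how far the bonds have come at the saddle points: a 1,3-dipolar cycloaddition of a nitrile oxide to an alkene, 1,461 steps: -34.6 kcal/mol, 26%; this step's class, 195 steps: -19.3 kcal/mol, 61%; a four-electron ring opening of a 1-azetine, 284 steps: -6.2 kcal/mol, 46%. In this step's class the bonds have come within 8 points of the class's median in eight of ten or more of the steps: so much to allow for on a next step of the class. At the more reliable ωB97M-V/def2-TZVP the median reaction energy for the 1,3-dipolar cycloaddition of a nitrile oxide to an alkene would be about -45 kcal/mol in place of -34.6 kcal/mol.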